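I start with what is drawn. The diazo compound `[N-:3]=[N+:4]=[CH:1]c1ccccc1` carries a phenyl group on C1. Next to C1 stands N4, and N3 is the terminal nitrogen. The enal `C/[CH:5]=[CH:8]/C=O` has a methyl group on C5 and an aldehyde group on C8. The product `C[C@@H:5]1[C@@H:8](C=O)[N:3]=[N:4][C@H:1]1c1ccccc1` is a five-membered ring. I commit to the bonds. C1-C5 forms. N3-C8 forms. That puts phenyl, methyl and aldehyde on neighbouring ring carbons.

How high is the climb? The forecaster reasoned that C1 is the nucleophilic end of the dipole and that the aldehyde leaves C5 as the electron-poor end of the alkene. It reasoned that the phenyl group makes the dipole more nucleophilic, but that part of this gain should be paid back as C1 pyramidalizes and conjugation is disturbed. The methyl group was expected to get in the way at C5 and to make that carbon somewhat less electrophilic. The forecaster thought that the s-cis aldehyde would stay conjugated yet stand in the path of the incoming nitrogen. The barrier should therefore lie somewhat above that of the unsubstituted pair. For the reaction energy, the forecaster argued that two sigma bonds replacing two pi bonds should release much energy. It expected lost conjugation and the packed ring substituents to trim that release.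

Now I need a convention: what follows is electronic energy at ωB97M-V/def2-TZVP on geometries from B3LYP-D3(BJ)/def2-SVP in the gas phase wherever nothing else is named, with each barrier counted from the separated molecules. At the saddle point, with its ring of five reacting atoms, the calculation finds a barrier of 10.7 kcal/mol in electronic energy above the separated molecules at ωB97M-V/def2-TZVP//B3LYP-D3(BJ)/def2-SVP in the gas phase. The blind forecast of 13.0 kcal/mol for the barrier in electronic energy above the separated molecules at ωB97M-V/def2-TZVP//B3LYP-D3(BJ)/def2-SVP in the gas phase came out 2.3 kcal/mol too high. For the product side, the blind forecast of -33.0 kcal/mol for the reaction energy in electronic energy between the separate, relaxed molecules of the two sides at ωB97M-V/def2-TZVP//B3LYP-D3(BJ)/def2-SVP in the gas phase came out 1.7 kcal/mol too low, which counts as a hit.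

Next, the same saddle point in other kinds of energy. I begin with vibrations: going from electronic energy to electronic energy with zero-point energy at B3LYP-D3(BJ)/def2-SVP in the gas phase raises the barrier, counted from the separated molecules, by 1.8 kcal/mol. The enthalpy of activation is the difference in heat content between the saddle point and the starting molecules, thermal terms included. Here that means a barrier of 11.7 kcal/mol in enthalpy above the separated molecules at ωB97M-V/def2-TZVP//B3LYP-D3(BJ)/def2-SVP in the gas phase. I move on to free energy and get a barrier of 25.7 kcal/mol in free energy (harmonic, 1 atm) above the separated molecules at ωB97M-V/def2-TZVP//B3LYP-D3(BJ)/def2-SVP in the gas phase. Treating the low modes differently yields a barrier of 26.3 kcal/mol in free energy (low modes after Grimme, 1 atm) above the separated molecules at ωB97M-V/def2-TZVP//B3LYP-D3(BJ)/def2-SVP in the gas phase. Changing the standard state as well leaves me with a barrier of 24.4 kcal/mol in free energy (low modes after Grimme, 1 M) above the separated molecules at ωB97M-V/def2-TZVP//B3LYP-D3(BJ)/def2-SVP in the gas phase.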